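Which bonds have to be made and broken in `C[CH:2](C)[C:8]1([S@:1](C)=[O:4])CCCC1>>C[C:2](C)=[C:8]1CCCC1.C[S:1][OH:4]`? H2-O4 forms, while H2-C2 and C8-S1 break.

The step drawn here, read from left to right, is a sulfoxide syn elimination.

What is the reactant? The molecule `C[CH:2](C)[C:8]1([S@:1](C)=[O:4])CCCC1` is a cyclopentane with two substituents on the ring carbon C8: a sulfoxide group, joined through S1, and an isopropyl group, joined through C2. S1 carries a methyl group and O4, and it is a stereocentre as drawn. C2 carries two methyl groups, H2 and C8. C8 bears no hydrogen.

Where does the hydrogen go? H2 passes from C2 to O4, the oxygen on S1.

What does the carbon skeleton become? C2-C8 rises to a double bond in `C[C:2](C)=[C:8]1CCCC1`, with two methyl groups on C2 and two ring carbons on C8.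

What does the sulfur fragment become? It leaves as `C[S:1][OH:4]`, methanesulfenic acid, in which S1 bears the methyl group and O4 bears the former H2. The sulfur-oxygen bond is drawn double in the reactant and single in this product. No atom carries a formal charge on either side.

Every barrier here is an electronic energy at B3LYP-D3(BJ)/def2-SVP; a barrier is counted from the reactant at its lowest located minimum; a solvent model enters by single points alone, on the geometries optimised in the gas phase. For this step the calculation gives a barrier of 22.8 kcal/mol in the gas phase and of 24.4 kcal/mol in a conductor-like polarizable continuum model of acetonitrile, and the shift is +1.6 kcal/mol. Taking the 127 counted steps of the class together, the median shift of the barrier is +2.0 kcal/mol; eight of ten lie between +0.8 kcal/mol and +3.0 kcal/mol; this step does not belong to those counted and lies within that span. Turning to a further step of this class, to get the barrier in the conductor-like model of acetonitrile, add 2.0 kcal/mol to the one in the gas phase; the margin on that is 1.2 kcal/mol, the farthest that the span runs from its median; what the margin covers is the shift's spread among the counted steps, not a model's error; at 1.2 kcal/mol the margin is over half of the median's 2.0 kcal/mol: the rule says which way the barrier shifts rather than how far. Taking this step as the case, 22.8 kcal/mol plus 2.0 kcal/mol is 24.8 kcal/mol, while the conductor-like model of acetonitrile gives 24.4 kcal/mol, so that 0.4 kcal/mol lies between the two, inside the margin; without the 2.0 kcal/mol of the rule the gap is 1.6 kcal/mol. With the geometries unchanged, a better level, ωB97M-V/def2-TZVP, gives this step a gas-phase barrier of 35.8 kcal/mol.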